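`C/[CH:6]=[N:7]\[C:5](=O)/[C:8](C)=[N:3]\[H]`

Six atoms make up the ring in which everything happens: H3, N3, C8, C5, N7 and C6. In the reactant `C/[CH:6]=[N:7]\[C:5](=O)/[C:8](C)=[N:3]\[H]` five of the ring's links are already bonds as drawn. H3 sits on the imine nitrogen N3, N3 is doubly bonded to C8, C8 is joined to the carbonyl carbon C5, C5 is singly bonded to N7, and N7 is doubly bonded to C6. The sixth link, between C6 and H3, is the open one.

What has to change to reach `C[C:8]#[N:3]` and `C[CH2:6][N:7]=[C:5]=O`? The bond C6-H3 forms. The bond N3-H3 breaks, and so does C5-C8, which is the link that holds the two fragments to each other. Around the ring the remaining bonds shift their order. In the drawn structures C8-N3 becomes the triple bond of the nitrile fragment, C5-N7 rises to a double bond, and C6-N7 drops to a single bond. Both methyl groups and the carbonyl oxygen stay where they are.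

Three things are open. Where along the path does the transition state lie? How high is it? And where do the hydrogen and the two carbon atoms stand once the top has been passed?

Two conventions are needed to follow the path. On the bonds, by bond order is meant the Wiberg bond order in the IAO basis. On the energies, energies are given in electronic energy at B3LYP-D3(BJ)/def2-SVP in the gas phase, unless something else is named, and a barrier is counted from the minimum at the reactant end of the path.

Does the path pause anywhere between the two ends? According to the calculation, the path has a single stage.

Where is the top of it? In the computed path the transition state comes at 46% of the stretch of the path in which the bonds change, and judged by how far the bond changes have come, the transition state is central.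

What does the ring look like there? The things to look at are the hydrogen between N3 and C6 and the gap between C5 and C8: at 46% of the stretch of the path in which the bonds change the electronic energy at B3LYP-D3(BJ)/def2-SVP in the gas phase is 32.8 kcal/mol above the minimum at the reactant end of the path, with C6-H3 at 1.34 Å (bond order 0.41), N3-H3 at 1.27 Å (0.49), C5-C8 at 1.98 Å (0.40).

How high is the climb? The optimised saddle point stands for a 32.8 kcal/mol barrier in electronic energy above the minimum at the reactant end of the path at B3LYP-D3(BJ)/def2-SVP in the gas phase. A single-point energy on the same geometries yields a 41.4 kcal/mol barrier in electronic energy above the minimum at the reactant end of the path at ωB97M-V/def2-TZVP//B3LYP-D3(BJ)/def2-SVP in the gas phase.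

Where does each of the three bonds pass the midpoint of its own change? For the hydrogen's two bonds, C6-H3 reaches half of its change at 48% of the stretch of the path in which the bonds change and N3-H3 reaches half of its change at 48% of that stretch. For the link between the fragments, C5-C8 reaches half of its change at 43% of that stretch.

What remains to be seen beyond the top? The place to look is again the hydrogen, now with its distance to N3 in view, and the separation of the two carbon atoms: at 74% of the stretch of the path in which the bonds change the electronic energy at B3LYP-D3(BJ)/def2-SVP in the gas phase is 16.0 kcal/mol above the minimum at the reactant end of the path, with C6-H3 at 1.10 Å (bond order 0.80), N3-H3 at 1.65 Å (0.12), C5-C8 at 2.29 Å (0.09).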